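`C[Si](C)(C)[C:2]1=[C:6](C)[N:7](C)[C:4](=[O:9])[C:1]1=O`

The group on C2 is the one thing that changes in this set, and four are tried there: trimethylsilyl in `C[C:6]1=[C:2]([Si](C)(C)C)[C:1](=O)[C:4](=[O:9])[N:7]1C`, chloro in `C[C:6]1=[C:2](Cl)[C:1](=O)[C:4](=[O:9])[N:7]1C`, bromo in `C[C:6]1=[C:2](Br)[C:1](=O)[C:4](=[O:9])[N:7]1C` and trifluoromethyl in `C[C:6]1=[C:2](C(F)(F)F)[C:1](=[O:10])[C:4](=[O:9])[N:7]1C`. Everything else on the ring stays put: a methyl group on C6, a methyl group on N7, and two neighbouring carbonyl groups at C1 and C4.

The ring as drawn has five atoms. Walk round it and you pass C2, C6, N7, C4 and C1, then come back to C2. All four members react in the same way, and the trimethylsilyl case, drawn out in full, is `C[Si](C)(C)[C:2]1=[C:6](C)[N:7](C)[C:4](=[O:9])[C:1]1=O>>C[Si](C)(C)[C:2](/[C:6](C)=[N:7]/C)=[C:1]=O.[C-:4]#[O+:9]`. Both ring bonds to C4 go: N7-C4 breaks and C4-C1 breaks. C4 leaves with its oxygen O9 as carbon monoxide, `[C-]#[O+]`, and C4-O9 rises to a triple bond. Nothing new is joined up in the drawing. What stays behind opens into a chain: N7-C6 rises to a double bond, C2-C6 drops to a single bond, and C1-C2 rises to a double bond. For the trimethylsilyl member that chain is `C/[N:7]=[C:6](\C)[C:2](=[C:1]=O)[Si](C)(C)C`, with an imine at C6 and a ketene at C1 and C2.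

Where does the varied group sit relative to all this? It hangs on C2, a ring atom that holds neither of the two breaking bonds. C2 is one bond away from C1, the carbon cut from C4, and it stays bonded to C6. By the atom that touches C2, the four fall into three sets. The chloro and bromo members carry a halogen directly on C2. The trimethylsilyl member has silicon there, with three methyl groups on it. The trifluoromethyl member has a carbon there, with three fluorines on it.

What I want to know is how high the climb is for each member, and what else moves with it across the set. What follows is electronic energy at ωB97M-V/def2-TZVP on geometries from B3LYP-D3(BJ)/def2-SVP in the gas phase wherever nothing else is named, with each barrier counted from the reactant at its lowest located minimum. For throwing out carbon monoxide, in rising order of the barrier in electronic energy above the reactant at its lowest located minimum at ωB97M-V/def2-TZVP//B3LYP-D3(BJ)/def2-SVP in the gas phase: the trimethylsilyl member, 44.0 kcal/mol; the trifluoromethyl member, 45.3 kcal/mol; the bromo member, 48.0 kcal/mol, and the chloro member, 48.5 kcal/mol, about the same. The spread across the set comes to a range of 4.5 kcal/mol between the lowest and the highest value of the barrier in electronic energy above the reactant at its lowest located minimum at ωB97M-V/def2-TZVP//B3LYP-D3(BJ)/def2-SVP in the gas phase in the series.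

Now the bonds themselves at the top of the climb. Bond orders are Wiberg bond orders in the IAO basis, at B3LYP-D3(BJ)/def2-SVP. Where on the path does the saddle point stand? The transition state is late in all four members. How far has the bond breaking got at that point? Going through the set, the two breaking bonds have made 71% of their change in bond order on average at the transition state of the trimethylsilyl member, and the two breaking bonds have made 77% of their change in bond order on average at the transition state of the trifluoromethyl member. Among the halogens, the two breaking bonds have made 78% of their change in bond order on average at the transition state of the bromo member, and the two breaking bonds have made 79% of their change in bond order on average at the transition state of the chloro member.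

Next come the two breaking bonds as plain distances. The optimised structures show lengths of 2.01 Å for N7-C4 and 2.30 Å for C4-C1 at the transition state of the trimethylsilyl member and lengths of 2.12 Å for N7-C4 and 2.36 Å for C4-C1 at the transition state of the trifluoromethyl member. The two halogen members have lengths of 2.14 Å for N7-C4 and 2.38 Å for C4-C1 at the transition state of the bromo member and lengths of 2.16 Å for N7-C4 and 2.40 Å for C4-C1 at the transition state of the chloro member.

Does the N7-C4 distance at the transition state go along with the barrier?

Among the four members, in every pair that differs in both, the lower barrier in electronic energy above the reactant at its lowest located minimum at ωB97M-V/def2-TZVP//B3LYP-D3(BJ)/def2-SVP in the gas phase goes with the shorter N7-C4 distance at the transition state; in one further pair the barrier differs though that distance does not.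

And the C4-C1 distance?

Among the four members, in every pair that differs in both, the lower barrier in electronic energy above the reactant at its lowest located minimum at ωB97M-V/def2-TZVP//B3LYP-D3(BJ)/def2-SVP in the gas phase goes with the shorter C4-C1 distance at the transition state; in one further pair the barrier differs though that distance does not.

Now the reaction energies. On the product side, in rising order of the reaction energy in electronic energy between the separate, relaxed molecules of the two sides at ωB97M-V/def2-TZVP//B3LYP-D3(BJ)/def2-SVP in the gas phase: the trimethylsilyl member, 25.3 kcal/mol; the trifluoromethyl member, 32.6 kcal/mol; the bromo member, 36.7 kcal/mol, and the chloro member, 37.7 kcal/mol, about the same.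

Does the reaction energy go along with the barrier?

Among the four members, in every pair that differs in both, the lower barrier in electronic energy above the reactant at its lowest located minimum at ωB97M-V/def2-TZVP//B3LYP-D3(BJ)/def2-SVP in the gas phase goes with the lower reaction energy between the separate, relaxed molecules of the two sides.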